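In `C[C:8](C[C:3](O)(O)[CH:2]=O)=[O:9]`, C8 is a ketone carbon: it bears a methyl group, a methylene group and a double bond to O9. That methylene group joins C8 to C3, which bears two hydroxyl groups and the aldehyde carbon C2, itself bearing one hydrogen and a doubly bonded oxygen. The product as drawn is `C[C@:8]1([O:9][CH:2]=O)C[C:3]1(O)O`. The bonds that change in this step: a carbon-carbon bond forms, a carbon-oxygen bond forms, a carbon-carbon bond breaks and a carbon-oxygen double bond becomes a single bond; the members of its class, steps that start from one molecule, drawn from two public data sets and recomputed here, share this pattern. The class takes in which changing bonds share an atom and leaves out all else in a structure; in size the members go up to 10 non-hydrogen atoms. C3-C2 breaks, which parts the aldehyde carbon from the carbon bearing the two hydroxyl groups. C2-O9 forms, and C8-O9 drops to a single bond. C3-C8 forms between the two carbons that flank the methylene group. At the saddle point, C2, C3, C8 and O9 are the reacting atoms, and they form a ring of four atoms. New in the product are a three-membered carbon ring of C3, C8 and the methylene carbon, and a formate ester group in which O9 links C8 to C2. C8 now bears the methyl group, O9 and its two ring bonds, and it is a stereocentre as drawn; C3 bears the two hydroxyl groups and its two ring bonds. The two barriers told here count from the minimum at the reactant end of the path; in this class one molecule passes through the saddle point; all at B3LYP-D3(BJ)/def2-SVP in the gas phase, the geometries and harmonic frequencies too. The energy that vibrations keep at absolute zero, the zero-point energy, differs between starting point and saddle point: that difference is added to the electronic barrier. -1.0 kcal/mol: that is the correction of this step, whose barrier is 72.8 kcal/mol in electronic energy and 71.8 kcal/mol with zero-point energy. Over 118 counted steps of the class: a median correction of -2.3 kcal/mol, -3.8 kcal/mol to -1.5 kcal/mol for four in five; this step's correction lies over that range. For a further step of the class: its electronic barrier less 2.3 kcal/mol, margin 1.5 kcal/mol: enough in at least four of five counted steps. Here: 70.5 kcal/mol with the median correction, 71.8 kcal/mol by the calculation: 1.3 kcal/mol apart, inside the margin; the margin is the longer of that range's two sides from the median, so a step beyond the end nearer the median can still lie inside it.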